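`[C:5]([NH:6][c:2]1ccc([C@H](C)NC(=O)CC)cc1)(=[O:4])[N:3]1[CH2:7]C([CH2:1]1)c1cnc(N)cc1`

How high is the barrier when the urea in this molecule turns about C5-N3?

`[C:5]([NH:6][c:2]1ccc([C@H](C)NC(=O)CC)cc1)(=[O:4])[N:3]1[CH2:7]C([CH2:1]1)c1cnc(N)cc1`

The moving part is C5-N3, the bond between the carbonyl carbon C5, which carries O4, and N3 of a four-membered azetidine ring. On its other side C5 is bonded to N6, which is attached to a benzene ring. C1 and C7 are the ring methylene carbons bonded to N3, and the ring carbon across from N3 carries an aminopyridine group. No bond forms or breaks: this is a rotation around the carbon-nitrogen bond in a urea. The side of O4 is held by C1 at the start and by C7 at the end. The origin of both energies and geometries is OrbMol v2, a neural network potential.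

The forecaster began with the ring: C1 and C7 were equivalent methylenes and the pyridine-bearing carbon lay on the axis, so start and end were taken as almost the same structure, with a nearly symmetric profile and end states alike in energy. The barrier, it reasoned, came mainly from losing the donation of the N3 lone pair into the carbonyl, a donation already shared with N6, whose own lone pair was partly drawn into the benzene ring. That placed the barrier clearly below that of a simple amide, though the pull of the ring left N3 somewhat more donation than in a plain urea. The strained ring was judged to favour a pyramidal nitrogen, which weakened conjugation at the start and made pyramidalisation at the saddle point cheap, and it kept the methylenes pinned back, leaving little clash with O4 or the hydrogen on N6. At the saddle point the forecaster pictured N3 fully pyramidal, its lone pair perpendicular to the carbonyl's pi system and probably pointing toward the hydrogen on N6 for a little electrostatic help. N6 was thought to donate more strongly into the carbonyl there, compensating further.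

The calculation now takes over from the forecast, energies first. Gas-phase electronic energy is meant, measured from the starting minimum, except where stated. The path carries a 5.9 kcal/mol barrier in electronic energy, alongside a free energy barrier of 6.8 kcal/mol at 298 K (Grimme's treatment of low modes). The barrier is that of a single starting conformer. The guess for the barrier in electronic energy, 10.0 kcal/mol, was 4.1 kcal/mol too high. End minus start is 0.1 kcal/mol in electronic energy, too little to call one the lower; in free energy at 298 K the end lies at -0.8 kcal/mol against the start.

The geometry comes next. At the start C5-N3 is 1.38 Å, at the saddle point 1.44 Å, at the end 1.38 Å. On the axis at the transition state the forecaster named 1.45 Å, which is 0.01 Å too long. Two torsions share the moving bond and trace the path. The torsion O4-C5-N3-C7 runs from about 145° through 51° at the transition state to about -20°. The torsion angle O4-C5-N3-C1 reads -51° in the transition state, against about 20° at the start and about -140° at the end. At the transition state both groups on N3 lean toward O4, one on each face of the carbonyl plane. Just one of the two ways over the top was computed. Three further readings follow, one each for N3, for the carbonyl and for the other urea link. The total of the bond angles around N3 is 342° at the start, about 320° at the saddle point and 341° at the end. C5-O4 is 1.22 Å at the start, 1.21 Å at the saddle and 1.22 Å at the end. The twist about N6-C5 (zero when flat) is about 5° at the start, about 0° at the saddle point and about 0° at the end. The potential approximates ωB97M-V/def2-TZVPD.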